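The question is how high the barrier of the following step lies and how long its two forming bonds are at the transition state. The step as drawn is `c1ccc(cc1)/[CH:5]=[CH:2]/C(=O)OC1CCCCC1.[CH:4]1=[CH:7]C[CH:6]=[CH:8]1.c1(Nc2c(Nc3ccccc3)c(=O)c2=O)ccccc1>>[C@H:7]12C[C@@H:6]([C@H:2]([C@@H:5]2c2ccccc2)C(OC2CCCCC2)=O)[CH:8]=[CH:4]1.c1cccc(Nc2c(c(=O)c2=O)Nc2ccccc2)c1`. As drawn, the step is a Diels-Alder reaction of an unsaturated carbonyl compound with a squaramide beside it. The substrate `c1cccc(c1)/[CH:5]=[CH:2]/C(OC1CCCCC1)=O` carries the ester group on C2 and the phenyl ring on C5, and C2-C5 is its double bond. The cyclopentadiene `[CH:8]1[CH:4]=[CH:7]C[CH:6]=1` has double bonds at C7-C4 and C8-C6, joined through the single bond C4-C8, and its ring methylene group links C7 to C6. The diphenylsquaramide `c1(c(=O)c(=O)c1Nc1ccccc1)Nc1ccccc1` stands on both sides of the arrow, drawn the same. On the product side, C5-C7 and C2-C6 form as new bonds. C2-C5, C7-C4 and C8-C6 drop to single bonds, and C4-C8 becomes double.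

The forecaster saw the structures, the changing bonds, the method and what was asked, and no number. The forecaster reasoned that the phenyl group on C5 would give up part of its conjugation as C5 pyramidalizes. It also expected that group to hinder the approach of the diene. The two nitrogen-hydrogen groups of the diphenylsquaramide should bind the ester carbonyl oxygen and make the alkene a better electron acceptor. The forecaster judged that this binding would offset only part of the penalty, since a single ester should be only moderately activated. On the two lengths, the forecaster reasoned that the polarized carbonyl group should make C5 the electrophilic end of the alkene. It expected bond formation between C7 and C5 to be further along than that between C2 and C6, with enolate character at C2 stabilized by the bound ester. The forecaster thought the phenyl group would temper this difference. It expected a C5-C7 distance clearly shorter than the C2-C6 distance at the saddle point.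

Now the barrier. Gas-phase electronic energy is meant, counted from the starting minimum; at the reactant end the molecules lie together as a single complex. The origin of both geometries and energies is a neural network potential named OrbMol v2. The potential mimics ωB97M-V with def2-TZVPD. A small network taught on similar steps at the potential's target DFT level corrected both geometries and energies. The computation returns a barrier of 17.9 kcal/mol. The blind forecast of 19.0 kcal/mol for the barrier came out 1.1 kcal/mol too high. The step as a whole comes with a reaction energy of -21.8 kcal/mol between the two end minima, the products staying together as one complex. The barrier is counted from one conformer and arrangement of the partners, and a lower one may exist.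

Next, the bonds themselves. The bond orders are Wiberg's, computed with GFN2-xTB. The saddle point shows a C5-C7 bond order of 0.35 at the saddle and a C2-C6 bond order of 0.28. The bond that carries the ester and phenyl groups at its two carbons has a C2-C5 bond order of 1.41. Within the ring of the cyclopentadiene there are a C7-C4 bond order of 1.44, a C4-C8 bond order of 1.40 and a C8-C6 bond order of 1.48. On the product side, the two new bonds have C5-C7 measuring 1.57 Å at the product end of the path and a C2-C6 distance of 1.57 Å at the path's product end. The optimised saddle point has C5-C7 of length 2.14 Å. The forecast of 2.10 Å for C5-C7 lay 0.04 Å too short. The same structure has C2-C6 of length 2.27 Å in the transition state. The guess of 2.45 Å for C2-C6 lay 0.18 Å too long. A hydrogen bond that is not drawn joins a hydrogen on nitrogen of the diphenylsquaramide to a carbonyl oxygen (two bonds from C2) at all three points. The drawing leaves out a hydrogen bond from another hydrogen on nitrogen of the diphenylsquaramide to a carbonyl oxygen (two bonds from C2), present at all three points. The carbonyl group on the alkene lies away from the diene (exo), and the other approach is not told here.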